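I start with what is drawn. The reactant is `C#C[C@H](C)CC`, with labels `C[C@@H:6]([C:1]#[CH:4])[CH2:5][CH3:8]`. C6 is the branching carbon. It carries a methyl group, the alkyne carbon C1 and the methylene carbon C5. C1 is triply bonded to C4, and C4 is the terminal alkyne carbon with its own hydrogen. C5 is joined to C8, the methyl end of the ethyl arm. H8 is one of the hydrogens on C8.

Now the products. They are `[CH2:8]=[CH2:5]` and `[CH2:4]=[C:1]=[CH:6]C`. I go through the bonds one by one. C4-H8 forms. C8-H8 breaks. C5-C6 breaks. C8-C5 rises to a double bond, which gives the two-carbon fragment. C6-C1 rises to a double bond. The triple bond C1-C4 goes to a double bond in the drawing, and C6, C1 and C4 end as cumulated double bonds. I count the reacting atoms: C4, C1, C6, C5, C8, H8. They form a ring of six atoms at the transition state.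

What would one expect from the structures alone? The forecaster reasoned that the electrons move round a closed loop, so the path should run in one stage with no intermediate. The forecaster argued that the hydrogen has to be delivered to a stiff, linear alkyne carbon, so the barrier should be high. It reasoned that the methyl group on C6 would support the developing unsaturation there and would take a little off the barrier. The forecaster thought that the hydrogen shift is the lighter motion, so C8-H8 should change before C5-C6. The forecaster judged that the energy cost of fragmentation would push the transition state toward the products, while the ring would pull it back, and the guess was central.

Now I walk the path. Two conventions come up front. For the energies, what follows is electronic energy at B3LYP-D3(BJ)/def2-SVP in the gas phase wherever nothing else is named, with each barrier counted from the minimum at the reactant end of the path. For the bonds, charges are IAO charges and bond orders are Wiberg bond orders in the IAO basis.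

I go to the middle of the stretch and look at where H8 stands between C8 and C4, and at the gap between C5 and C6: at 50% of the stretch of the path in which the bonds change the electronic energy at B3LYP-D3(BJ)/def2-SVP in the gas phase is 53.6 kcal/mol above the minimum at the reactant end of the path, with C4-H8 at 1.35 Å (bond order 0.45), C8-H8 at 1.40 Å (0.46), C5-C6 at 2.10 Å (0.50).

Where is the top? On its position: the blind forecast that the transition state would be central holds: judged by how far the bond changes have come, the transition state is central.

How high is the top? The path's own level yields a 53.7 kcal/mol barrier in electronic energy above the minimum at the reactant end of the path at B3LYP-D3(BJ)/def2-SVP in the gas phase. A single-point energy on the same geometry gives a 61.3 kcal/mol barrier in electronic energy above the minimum at the reactant end of the path at ωB97M-V/def2-TZVP//B3LYP-D3(BJ)/def2-SVP in the gas phase. As for the height, the blind forecast of 57.0 kcal/mol for the barrier in electronic energy above the minimum at the reactant end of the path at B3LYP-D3(BJ)/def2-SVP in the gas phase lies 3.3 kcal/mol over the calculated value.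

Do the bonds change one after the other? The blind forecast that C8-H8 would change before C5-C6 along the path stays open: the calculation does not settle it.

Next I look near the product end. What I want to see is the former H8 on C4 and the two fragments apart: at 95% of the stretch of the path in which the bonds change the electronic energy at B3LYP-D3(BJ)/def2-SVP in the gas phase is 37.1 kcal/mol above the minimum at the reactant end of the path, with C4-H8 at 1.11 Å (bond order 0.87), C8-H8 at 2.01 Å (0.05), C5-C6 at 2.49 Å (0.07).

One question is left, the shape of the whole profile. The blind forecast that the path would run in one stage holds: the path runs in one stage.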